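Rings first: in `c1cc(ccc1CC)C#C[C@@](c1cncn1C)(c1cc[c:3]([c:6](-[c:5]2[cH:1]ccc3cccc[c:7]32)[cH:8]1)[C:4]#N)O`, case A, a benzene ring carries a naphthalene unit through the single bond C6-C5. In `[cH:12]1[c:10]2[c:17](-[c:11]3[c:14](c(=O)[nH]c(-c4ccc5CCCCc5c4)[cH:9]3)[C:18]#N)[cH:16][nH]c2ccc1`, case B, a pyridone ring carries an indole through the single bond C11-C17. The source of the geometries and energies is OrbMol v2, a neural network potential. Look at the bond itself in each drawing: it joins a ring carbon straight to a ring carbon, with no atom between them. In each the step is a biaryl-type turn through the plane. What flanks each axis? Next to the axis of case A, C3 bears a cyano group, C8 bears a hydrogen, C7 belongs to a fused ring and C1 bears a hydrogen. Around C11-C17 of case B, C14 bears a cyano group, C9 bears a hydrogen, C10 belongs to a fused ring and C16 bears a hydrogen. You can read the likeness at once: on one side of each axis stand a carbon with a cyano group and a carbon with a hydrogen, and on the other side stand a fusion carbon and a carbon with a hydrogen. The difference lies in the partner ring. C5 and C1 belong to a benzene ring of the naphthalene, whereas C17 and C16 belong to the pyrrole ring of the indole, where C16 is bonded to the ring nitrogen. These molecules differ in more than the groups beside the axis. Further out, case A holds, opposite C3, a carbon bearing a hydroxyl group, a methylimidazole ring and an alkyne that leads to an ethylphenyl ring. Case B holds a tetrahydronaphthalene unit on the pyridone, beside the ring nitrogen.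

Take case A first. Which atoms meet during the turn? At the transition state C3 of case A faces C1 and C8 faces C7. The twist of one ring against the other of case A is about 60° in the form it leaves, 9° at the saddle point and about 55° in the form it reaches. At the saddle point, where C3 of case A meets C1, C4···H1 is down to 2.10 Å. Energies are gas-phase electronic energy, counted from the starting form. You pay a barrier of 17.7 kcal/mol for case A. One starting conformer of each molecule was followed. End minus start of case A is 0.6 kcal/mol, too little to call one the lower. The potential approximates ωB97M-V in def2-TZVPD.

Now turn to the pyridone and its indole. Which atoms pair up here? In the flat form of case B C14 lines up with C16, and C9 with C10. At the transition state the twist of one ring against the other of case B comes to 0°; it is about 35° in the form it leaves and about 35° in the form it reaches. The torsion C14-C11-C17-C10 of case B is 180° at the saddle. Where C14 of case B passes C16, C18···H16 closes to 2.29 Å in the transition state. Where C9 of case B passes C10, the nearest approach is H9···H12 at 1.75 Å. Does the axis itself respond? C11-C17 of case B goes from 1.46 Å in the form it leaves to 1.47 Å at the transition state and to 1.46 Å in the form it reaches. In the form it leaves the angle C11-C17-C16 of case B is 127°, at the transition state 125°, in the form it reaches 127°. What is the toll this time? You pay a 3.3 kcal/mol barrier for case B. End minus start of case B comes to 0.1 kcal/mol, and the two count as level. One saddle point was found in each molecule, and more may exist. Which turn costs you the dearer toll? From case B to case A the barrier goes up by 14.4 kcal/mol.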